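Look at what is drawn: `O(/N=C1\c2c(cccc2)N=C1c1c2c(c(Br)ccc2)n(C)[c:4]1[O-:2])CCBr.C[CH2:6][Br:8]>>c12c(cccc2)/C(=N\OCCBr)C(c2[c:4](n(c3c(Br)cccc32)C)[O:2][CH2:6]C)=N1.[Br-:8]`. On the left, O2 carries the formal negative charge and sits on C4, a ring carbon. One neighbour of C4 is the ring nitrogen with its methyl group; the other is a ring carbon bearing the imine-containing ring system. C6 is a methylene carbon with a methyl group on one side and Br8 on the other. The substrate holds two further bromine atoms, one on its benzene ring and one at the end of its side chain, and neither of them carries a label. On the right, O2-C6 is a new bond and C6-Br8 is lost, so an ethoxy group stands on C4 and bromide is left over.

The change drawn is a substitution of halide by an aryloxide.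

Now, what is open? How high is the barrier of this step, and which number do you quote when one saddle point can be given several? Which kind of energy do you name, and which zero?

For the numbers, counting starts at the separate molecules, with gas-phase electronic energy, unless noted. Both geometries and energies stem from OrbMol v2, which is a neural network potential.

Take the bare number: the step has a 10.1 kcal/mol barrier, in electronic energy, above the separated molecules. The path was traced from one initial conformer.

What happens when you leave bare electronic energy behind? Low modes after Grimme means this: each vibration's entropy lies between that of a harmonic oscillator and that of a free rotor, the softer vibrations sitting closer to the rotor, while zero-point energy and enthalpy stay harmonic. With that treatment, free energy (298 K and 1 atm, low modes after Grimme) in place of electronic energy raises the barrier counted from the isolated molecules by 13.9 kcal/mol. Where does that put the step? It has a 24.0 kcal/mol barrier, in free energy, above the separate molecules.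

Now the other choice. You have two places to put the zero, so how far apart do they lie? From the partners' complex the electronic barrier is 12.0 kcal/mol higher than from the isolated molecules. The same saddle point carries a 22.1 kcal/mol barrier, in electronic energy, above the partners' complex. And what do you quote for free energy from that zero? There this step has a 22.9 kcal/mol barrier, in free energy, above the partners' complex. The potential imitates ωB97M-V in def2-TZVPD.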